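Take `Cl[C:7]#[N+:8][O-:2].CC[C:5]#[C:4]C>>CC[c:5]1[c:7](Cl)[n:8][o:2][c:4]1C` and begin with the bonds: C7-C5 forms and O2-C4 forms. Does anything have to be broken as drawn? No. C7 stays attached to N8, N8 stays attached to O2, and C5 stays attached to C4. What else can you read off the drawing? C7 carries the chlorine, C5 carries the ethyl group and C4 carries the methyl group. The product is a five-membered ring made of C5, C7, N8, O2 and C4.

The step drawn here, read from left to right, is a 1,3-dipolar cycloaddition of a nitrile oxide to an alkyne.

At the saddle point, the reacting atoms form a ring of five atoms. That structure and the minima on both sides were optimised at B3LYP-D3(BJ)/def2-SVP, and every other level you meet today is a single point on those same geometries. So what is open? How high is the barrier at each level? How far does the number differ from one level to another? And what does each level give for the reaction energy?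

For what comes now, here the level is B3LYP-D3(BJ)/def2-SVP in the gas phase, energies are told in electronic energy and a barrier is measured from the separated molecules, save where something else is named. Start at the geometry's own level, which gives a 6.7 kcal/mol barrier in electronic energy above the separated molecules at B3LYP-D3(BJ)/def2-SVP in the gas phase. Now keep the structures and change the level. The first single point yields a 10.6 kcal/mol barrier in electronic energy above the separated molecules at B3LYP/6-31G(d)//B3LYP-D3(BJ)/def2-SVP in the gas phase. The next one brings a 9.0 kcal/mol barrier in electronic energy above the separated molecules at B3LYP-D3(BJ)/def2-TZVP//B3LYP-D3(BJ)/def2-SVP in the gas phase. Then you meet an 11.6 kcal/mol barrier in electronic energy above the separated molecules at M06-2X/6-311+G(d,p)//B3LYP-D3(BJ)/def2-SVP in the gas phase. The series closes with a 14.6 kcal/mol barrier in electronic energy above the separated molecules at M06-2X/def2-TZVP//B3LYP-D3(BJ)/def2-SVP in the gas phase.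

What about the two ends of the step? Back at the geometry's own level, you find a reaction energy of -91.5 kcal/mol in electronic energy between the separate, relaxed molecules of the two sides at B3LYP-D3(BJ)/def2-SVP in the gas phase. The first single point yields a reaction energy of -89.8 kcal/mol in electronic energy between the separate, relaxed molecules of the two sides at B3LYP/6-31G(d)//B3LYP-D3(BJ)/def2-SVP in the gas phase. The next one brings a reaction energy of -86.1 kcal/mol in electronic energy between the separate, relaxed molecules of the two sides at B3LYP-D3(BJ)/def2-TZVP//B3LYP-D3(BJ)/def2-SVP in the gas phase. Then you meet a reaction energy of -93.9 kcal/mol in electronic energy between the separate, relaxed molecules of the two sides at M06-2X/6-311+G(d,p)//B3LYP-D3(BJ)/def2-SVP in the gas phase. The series closes with a reaction energy of -90.0 kcal/mol in electronic energy between the separate, relaxed molecules of the two sides at M06-2X/def2-TZVP//B3LYP-D3(BJ)/def2-SVP in the gas phase.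

Now return to the barriers and set each one against the geometry's own level, taking the levels in the same order as before. How large is each shift, and which way does it go? Begin with the first single point: from B3LYP-D3(BJ)/def2-SVP to B3LYP/6-31G(d)//B3LYP-D3(BJ)/def2-SVP the barrier, counted from the separated molecules, rises by 3.9 kcal/mol; both barriers are in electronic energy in the gas phase. For the next level, from B3LYP-D3(BJ)/def2-SVP to B3LYP-D3(BJ)/def2-TZVP//B3LYP-D3(BJ)/def2-SVP the barrier, counted from the separated molecules, rises by 2.3 kcal/mol; both barriers are in electronic energy in the gas phase. Then, from B3LYP-D3(BJ)/def2-SVP to M06-2X/6-311+G(d,p)//B3LYP-D3(BJ)/def2-SVP the barrier, counted from the separated molecules, rises by 4.9 kcal/mol; both barriers are in electronic energy in the gas phase. And for the final level, from B3LYP-D3(BJ)/def2-SVP to M06-2X/def2-TZVP//B3LYP-D3(BJ)/def2-SVP the barrier, counted from the separated molecules, rises by 7.9 kcal/mol; both barriers are in electronic energy in the gas phase.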